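`COC(OC)/[C:1](=[N:8]\C)[O:3][c:2]1ccccc1>>COC(OC)[C:1]([N:8](C)[c:2]1ccccc1)=[O:3]`

`CC/[C:1](=[N:8]\C)[O:3][c:2]1ccccc1>>CC[C:1]([N:8](C)[c:2]1ccccc1)=[O:3]`

Read from left to right, both reactions drawn here are of one class: each is a Chapman rearrangement.

The single change between the two structures stands on C1: the dimethoxymethyl member carries there a carbon bearing one hydrogen and two methoxy groups, and the ethyl member carries a two-carbon chain joined to C1 through its methylene end. The rest of the two drawings is identical. Each reactant is an imidate: C1 is double-bonded to N8, which bears a methyl group, and single-bonded to O3, which links it to C2, the ring carbon of a phenyl group. In both reactions the C2-N8 bond forms and the C2-O3 bond breaks, so the phenyl group ends on N8 in place of O3. In the same step C1-N8 drops to a single bond and O3-C1 rises to a double bond. C1 keeps O3 and N8 as its neighbours. The varied group therefore stands on the atom next to both N8 and O3, two bonds from each of them and three from C2, and its own atoms keep all their bonds. The products are tertiary amides, with O3 as the carbonyl oxygen on C1 and with N8 bearing C1, the methyl group and the phenyl group. The dimethoxymethyl member gives the amide of dimethoxyacetic acid, and the ethyl member gives the amide of propanoic acid.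

The zero of both barriers is the reactant at its lowest located minimum; one set of geometries, from the gas phase, serves both media; no lower barrier is named where the two lie within 1.0 kcal/mol; all barriers here are electronic energies from one level, B3LYP-D3(BJ)/def2-SVP. The dimethoxymethyl member's barrier stands at 41.1 kcal/mol and the ethyl member's at 40.5 kcal/mol in the gas phase; the gap, 0.6 kcal/mol, is too close to call. In a conductor-like polarizable continuum model of acetonitrile the barrier is 39.6 kcal/mol for the dimethoxymethyl member and 38.3 kcal/mol for the ethyl member: the ethyl member has the lower one, by 1.3 kcal/mol. The dimethoxymethyl member's barrier moves by -1.5 kcal/mol from the gas phase to the conductor-like model of acetonitrile, the ethyl member's by -2.2 kcal/mol: the gap (the ethyl member's barrier less the dimethoxymethyl member's) goes from -0.6 kcal/mol to -1.3 kcal/mol and so moves by 0.7 kcal/mol. Taking the counted pairs of the class together, 178 pairs of 132 reactions, a barrier's move has a median size of 2.1 kcal/mol, a gap's move one of 0.7 kcal/mol, and eight of ten gaps move by no more than 1.6 kcal/mol; where the gap is called in the gas phase, in 99 pairs, the order holds in the conductor-like model of acetonitrile in 77, turns in none and is too close to call in 22; this pair is one of those counted. For a further pair of this class, carry the gap over from the gas phase to the conductor-like model of acetonitrile unchanged and allow 1.6 kcal/mol, which covers eight cases of ten; a barrier by itself moves by 2.1 kcal/mol in the median, at least twice as far as a gap (0.7 kcal/mol); what is counted is how the change of medium carries through a pair, not the error of the continuum model. This pair's gap moves by 0.7 kcal/mol, within the 1.6 kcal/mol that eight of ten keep; the order of the two is too close to call in the gas phase and called in the conductor-like model of acetonitrile, with the ethyl member the lower.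

How often such an estimate holds was counted on some computed cases of the class; for further cases it may hold less often.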